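Take the bonds that have to be made and broken in `C1COC(C/[C:3](=[O+:8]/[O-:6])[CH2:9]C2OCCO2)O1>>C1COC(C/[C:3]([O:8][OH:6])=[CH:9]\C2OCCO2)O1`: which are they, by their labels? The step drawn here, read from left to right, is a 1,4-shift of a hydrogen from the syn alkyl group of a carbonyl oxide to its end oxygen. H9-O6 forms and H9-C9 breaks in the same step, and H9 passes from C9 to O6. What is the reactant? It is the carbonyl oxide `[O-:6][O+:8]=[C:3](CC1OCCO1)[CH2:9]C1OCCO1`. C3 carries a double bond to O8, O8 carries the formal positive charge and is joined to O6, and O6 carries the formal negative charge. Which groups stand on C3? You find two arms, each a methylene carbon bearing a dioxolane ring, a ring of five atoms with two oxygens, joined through the carbon between those oxygens. C9 is the methylene carbon of one arm, and H9 is one of its two hydrogens. What do you get on the other side? The product is `[OH:6][O:8]/[C:3](=[CH:9]/C1OCCO1)CC1OCCO1`, a hydroperoxide with no formal charges. C9-C3 rises to a double bond and C3-O8 drops to a single bond. O8 now links C3 to O6, and O6 ends that chain with the former H9. C9 is now an alkene carbon with one hydrogen and a dioxolane ring on it, and C3 is its alkene partner, with O8 and the second arm on it. The level is B3LYP-D3(BJ)/def2-SVP throughout, and the kind of energy is electronic; a barrier is counted from the reactant at its lowest located minimum; every structure stays as optimised in the gas phase; a solvent model changes the energy alone. For this step a barrier of 15.8 kcal/mol in the gas phase stands beside one of 17.0 kcal/mol in a conductor-like polarizable continuum model of toluene; the shift with the change of medium is +1.2 kcal/mol. Among the steps counted for the class, 62 in all, the median shift of the barrier is +1.0 kcal/mol; eight of ten lie between +0.5 kcal/mol and +1.6 kcal/mol; this step, itself counted, lies within that span. Should a further step of the class come up, the estimate of the barrier in the conductor-like model of toluene is the value in the gas phase plus 1.0 kcal/mol, the margin being 0.6 kcal/mol (so far does the span reach from its median); that margin is on the change of medium alone; more than half of the median shift is margin here (0.6 kcal/mol of 1.0 kcal/mol): the direction carries to a further step, the size much less so. This step's barrier by the rule is 15.8 kcal/mol plus 1.0 kcal/mol, which is 16.8 kcal/mol; computed in the conductor-like model of toluene, the barrier is 17.0 kcal/mol, so that 0.2 kcal/mol lies between the two, inside the margin; without the 1.0 kcal/mol of the rule the gap is 1.2 kcal/mol.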